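Which bonds does the step `C[C:3]#[C:6]C.c1cc(O[BH:1]Oc2ccoc2)co1>>C/[C:3](=[CH:6]\C)[B:1](Oc1ccoc1)Oc1ccoc1` make and break, and what stands at the reacting atoms on each side?

As drawn, from left to right, this step is a hydroboration of an alkyne by a free monomeric borane, boron and hydrogen adding to one side over four centres.

Two bonds have to be made, C3-B1 and C6-H1, and one has to be broken, B1-H1. The alkyne is `C[C:3]#[C:6]C`, a chain of four carbons in which the two inner carbons, C3 and C6, share the triple bond and each carry one methyl group. The two ends of that triple bond therefore bear the same substituent. The borane is `[BH:1](Oc1ccoc1)Oc1ccoc1`, where B1 bears H1 and two identical furyloxy groups. Each of these groups is an oxygen atom attached to a beta carbon of a furan ring, a five-membered ring with one ring oxygen and four ring carbons. On the product side stands a single molecule, `C/[CH:6]=[C:3](\C)[B:1](Oc1ccoc1)Oc1ccoc1`, a borane that carries an alkenyl group. In it, C3 holds B1 and its methyl group, while C6 holds the former H1 and its methyl group. H1 has left boron and now stands on the carbon next to the one that took boron. C3-C6 is drawn as a triple bond in the alkyne and as a double bond in the product. Across that double bond the drawing places the two methyl groups cis to each other, and B1 and H1 are cis to each other on the opposite side.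

Each reaction energy is the difference between the separate, relaxed molecules of the two sides: what the product side has, less what the reactant side has; everything here is at B3LYP-D3(BJ)/def2-SVP in the gas phase, the geometries and harmonic frequencies too; throughout this class two molecules become one; each species counts as an ideal gas at 1 atm, 298.15 K.

The correction of this step is +16.2 kcal/mol: its reaction energy is -45.7 kcal/mol in electronic energy and -29.5 kcal/mol in free energy.

By itself the entropy term is +13.2 kcal/mol: of two molecules' translation and rotation only one molecule's is left in the product; zero-point energy and thermal enthalpy make up the other +3.0 kcal/mol of the correction.

Taking every class together, over 22,021 computed steps in which two molecules become one, none larger than 28 non-hydrogen atoms, +18.1 kcal/mol is the median correction, and from +16.1 kcal/mol to +19.7 kcal/mol lie four in five; a step of an unknown class can go by this: add 18.1 kcal/mol to its electronic reaction energy, give or take 2.0 kcal/mol. That count is mostly of cycloadditions, though, and a whole class of any kind can lie outside its margin, often at about 15 kcal/mol.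

The 104 steps counted for this class have their median correction at +15.4 kcal/mol, and four in five of the corrections lie between +13.8 kcal/mol and +16.6 kcal/mol; the step told here stands inside that range.

For a further step of the class: add 15.4 kcal/mol to its electronic reaction energy to obtain the one in free energy; margin 1.6 kcal/mol (how far that range reaches from its median); what the margin covers is the correction's spread, not the error of a reaction energy.

For this step the coarser estimate is -27.6 kcal/mol, the computed value -29.5 kcal/mol: 1.9 kcal/mol away, inside the coarser rule's margin of 2.0 kcal/mol.

With the class known, -45.7 kcal/mol plus 15.4 kcal/mol comes to -30.3 kcal/mol, which leaves 0.8 kcal/mol to the computed -29.5 kcal/mol, inside the class's margin of 1.6 kcal/mol; of the two the class's rule lands nearer.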